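In `N#Cc1ccc(-c2ccc[c:8]([N:3]=[N+:7]=[N-:1])[n:9]2)cc1>>N#Cc1ccc(-c2ccc[c:8]3[n:3][n:7][n:1][n:9]23)cc1`, the azide group sits on C8, and C8 is bonded to the ring nitrogen N9. The other carbon next to N9 carries the aryl ring with the cyano group. Within the azide, N3 is bound to C8, N1 is the terminal nitrogen, and N7 stands between them. N9-N1 forms as a new bond. The product has a five-membered ring of four nitrogens and one carbon, fused to the six-membered ring. As drawn, from left to right, this step is an azide-tetrazole ring closure.

From the structures one would expect the attached ring to keep the reacting atoms close at small geometric cost. The azide should have to bend as N1 swings toward N9, and the six-membered ring should lose part of its stabilization on the way. The forecaster reasoned that the cyano group would draw electron density from N9, and that this weaker nucleophile should add a little to the barrier. The closure was expected to release energy since a new sigma bond and a tetrazole ring should outweigh the azide's weak pi bonding. The electron-poor aryl group should trim that gain somewhat.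

To put energies on this step: what follows is electronic energy at ωB97M-V/def2-TZVP on geometries from B3LYP-D3(BJ)/def2-SVP in the gas phase wherever nothing else is named, with each barrier counted from the reactant at its lowest located minimum. Between the open azide and the closed ring, the calculation finds a 20.2 kcal/mol barrier in electronic energy above the reactant at its lowest located minimum at ωB97M-V/def2-TZVP//B3LYP-D3(BJ)/def2-SVP in the gas phase. The blind forecast of 22.0 kcal/mol for the barrier in electronic energy above the reactant at its lowest located minimum at ωB97M-V/def2-TZVP//B3LYP-D3(BJ)/def2-SVP in the gas phase was 1.8 kcal/mol too high, which counts as a hit.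

The same saddle point can be quoted in several kinds of energy. Vibrational corrections begin with a 19.7 kcal/mol barrier in electronic energy with zero-point energy above the reactant at its lowest located minimum at ωB97M-V/def2-TZVP//B3LYP-D3(BJ)/def2-SVP in the gas phase. Thermal corrections continue with a 19.1 kcal/mol barrier in enthalpy above the reactant at its lowest located minimum at ωB97M-V/def2-TZVP//B3LYP-D3(BJ)/def2-SVP in the gas phase. The free energy of activation is the difference in Gibbs energy between the saddle point and the reactant, the quantity that enters a rate constant. For this closure the calculation reports a 21.1 kcal/mol barrier in free energy (harmonic, 1 atm) above the reactant at its lowest located minimum at ωB97M-V/def2-TZVP//B3LYP-D3(BJ)/def2-SVP in the gas phase. Another treatment of the soft vibrations yields a 20.6 kcal/mol barrier in free energy (low modes after Grimme, 1 atm) above the reactant at its lowest located minimum at ωB97M-V/def2-TZVP//B3LYP-D3(BJ)/def2-SVP in the gas phase. A change of standard state brings a 21.1 kcal/mol barrier in free energy (harmonic, 1 M) above the reactant at its lowest located minimum at ωB97M-V/def2-TZVP//B3LYP-D3(BJ)/def2-SVP in the gas phase. The same change on the other treatment brings a 20.6 kcal/mol barrier in free energy (low modes after Grimme, 1 M) above the reactant at its lowest located minimum at ωB97M-V/def2-TZVP//B3LYP-D3(BJ)/def2-SVP in the gas phase.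

The step has one reactant molecule. Its count can also start from the end of the path itself, which yields a 20.2 kcal/mol barrier in electronic energy above the minimum at the reactant end of the path at ωB97M-V/def2-TZVP//B3LYP-D3(BJ)/def2-SVP in the gas phase.

The closure leads to the fused product. The two relaxed molecules have a reaction energy in electronic energy between the separate, relaxed molecules of the two sides at ωB97M-V/def2-TZVP//B3LYP-D3(BJ)/def2-SVP in the gas phase that comes to -1.8 kcal/mol. The path ends show a reaction energy in electronic energy between the minima at the two ends of the path at ωB97M-V/def2-TZVP//B3LYP-D3(BJ)/def2-SVP in the gas phase that comes to -1.8 kcal/mol. The geometry level gives a reaction energy in electronic energy between the minima at the two ends of the path at B3LYP-D3(BJ)/def2-SVP in the gas phase that comes to 4.1 kcal/mol. The blind forecast of -6.0 kcal/mol for the reaction energy in electronic energy between the separate, relaxed molecules of the two sides at ωB97M-V/def2-TZVP//B3LYP-D3(BJ)/def2-SVP in the gas phase was 4.2 kcal/mol too low.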